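Reading the groups at the reacting atoms straight off the drawing: `FC(F)(F)/[CH:6]=[CH:5]/[CH:9]=[CH2:2].O=C1C=CC(=O)[CH:4]=[C:7]1Cl>>O=C1C=CC(=O)[C@H:4]2[CH2:2][CH:9]=[CH:5][C@H:6](C(F)(F)F)[C@@:7]12Cl`. The step drawn here, read from left to right, is a Diels-Alder reaction.

The diene is an open chain of four carbons: C2 is a methylene end with two hydrogens, C9 and C5 bear one hydrogen each, and C6 bears one hydrogen and the trifluoromethyl group. C2-C9 and C5-C6 are its two double bonds, joined through the single bond C9-C5. The other molecule is a ring of six carbons with two carbonyl groups across the ring from each other and two carbon-carbon double bonds. The one that reacts is C4-C7. C4 bears a hydrogen and is attached to one carbonyl carbon; C7 bears the chlorine and is attached to the other carbonyl carbon. The ring's second carbon-carbon double bond is drawn unchanged in the product.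

Two bonds form. C2-C4 joins the methylene end of the diene to the hydrogen-bearing carbon, and C6-C7 joins the carbon with the trifluoromethyl group to the carbon with the chlorine. C4-C7 drops to a single bond, as do C2-C9 and C5-C6, and C9-C5 rises to a double bond. In the calculated exo transition state the reacting atoms form a ring of six atoms.

New in the product is a carbocycle through C4, C2, C9, C5, C6 and C7, fused to the old ring at C4-C7, with its double bond at C9-C5. C2 is now a ring methylene, C4 and C6 keep one hydrogen each, and C7 bears the chlorine and no hydrogen.

Gas phase, electronic energies, barriers from the separated molecules; the geometries come from B3LYP-D3(BJ)/def2-SVP. From B3LYP-D3(BJ)/def2-SVP to B3LYP-D3(BJ)/def2-TZVP this step's barrier goes from 12.9 kcal/mol to 18.7 kcal/mol: by +5.8 kcal/mol. Among the 3,831 steps of its class computed alike the median move is +4.1 kcal/mol; between +3.3 kcal/mol and +5.1 kcal/mol lie eight of ten: this step lies over the upper end of that span. The barrier at B3LYP-D3(BJ)/def2-SVP with the class's median added came within 1.0 kcal/mol of the barrier at B3LYP-D3(BJ)/def2-TZVP in eight of ten or more of these steps: allow for as much on a next step of the class. On this step itself 12.9 kcal/mol with the median added gives 17.0 kcal/mol, 1.7 kcal/mol from the 18.7 kcal/mol at B3LYP-D3(BJ)/def2-TZVP: outside that allowance.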